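`CO[C:4](=[CH2:6])[CH-:2][N+:9]#[C:5]c1ccc(C)cc1`

How far has the new C5-C6 bond come at the saddle point of this step, and how high is the barrier to reach it?

The step as drawn is `CO[C:4](=[CH2:6])[CH-:2][N+:9]#[C:5]c1ccc(C)cc1>>CO[C:4]1=[CH:2][N:9]=[C:5](c2ccc(C)cc2)[CH2:6]1`. As drawn, from left to right, this step is a 1,5-electrocyclisation of a C-vinyl nitrile ylide.

The answer starts from the atoms of the reactant. C6 is the methylene end of a carbon-carbon double bond to C4, and C4 carries the methoxy group. C4 is also joined to C2, which holds the formal negative charge. C2 is joined to N9, which holds the formal positive charge. N9 is triply bonded to C5, and C5 carries the para-methylphenyl group. The product holds a five-membered ring and no formal charge. Its ring atoms are C2, C4, C6, C5 and N9.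

A single new bond, C5-C6, forms, and no bond breaks. C2-C4 rises to a double bond, and C4-C6 drops to a single bond. C5-N9 is drawn triple on the left and double on the right, while C2-N9 is drawn single on both sides. Two questions are open. How close are C5 and C6 at the saddle point, and have the other four bonds moved with the new one?

Bond orders are Wiberg bond orders in the IAO basis and charges are IAO charges, at B3LYP-D3(BJ)/def2-SVP. The optimised structure has C5-C6 at 2.43 Å at the transition state, set against C5-C6 at 1.52 Å at the product end of the path. In terms of bonding, it shows C5-C6 with a bond order of 0.31 at the transition state. C5-C6 has covered 25% of the way to its product bond order. The neighbouring bonds stand at C2-C4 with a bond order of 1.25, C4-C6 with a bond order of 1.48 and C5-N9 with a bond order of 1.84. The remaining bond of the ring-to-be appears as C2-N9 with a bond order of 1.42.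

Where does this structure lie between reactant and product? The saddle point is early, and along the path the bonds change in one stage.

Does either end of the new bond change its charge on the way to the saddle point? The calculation assigns C5 a charge of -0.05 e on C5 at the reactant end of the path and a charge of 0.03 e on C5 at the transition state. For the methylene end it assigns C6 a charge of -0.42 e on C6 at the reactant end of the path and a charge of -0.42 e on C6 at the transition state.

That leaves the energies. Unless the sentence names something else, read every energy as electronic energy at ωB97M-V/def2-TZVP on geometries from B3LYP-D3(BJ)/def2-SVP in the gas phase and every barrier as measured from the minimum at the reactant end of the path. How high is the barrier? The calculation gives a barrier that comes to 11.2 kcal/mol in electronic energy above the minimum at the reactant end of the path at ωB97M-V/def2-TZVP//B3LYP-D3(BJ)/def2-SVP in the gas phase. And where does the step end? The computed profile closes with a reaction energy that comes to -44.7 kcal/mol in electronic energy between the minima at the two ends of the path at ωB97M-V/def2-TZVP//B3LYP-D3(BJ)/def2-SVP in the gas phase.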